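`C[C@@:9]1(c2ccccc2F)[CH:1]=[CH:6][O:2]1`

Bonds to make and break, tracked through the labels C9, C1, C6 and O2: `C[C@@:9]1(c2ccccc2F)[CH:1]=[CH:6][O:2]1>>C/[C:9](c1ccccc1F)=[CH:1]/[CH:6]=[O:2]`. As drawn, from left to right, this step is a four-electron ring opening of a 2H-oxete.

The reactant is a four-membered ring of C9, C1, C6 and O2, with one oxygen in it. C1 and C6 are joined by the ring's double bond, and each carries one hydrogen. O2 bridges C6 and C9. C9 is the saturated ring carbon, a stereocentre as drawn, with a methyl group and a phenyl group attached; that phenyl group has a fluorine ortho to C9.

One bond breaks: O2-C9. No pair of atoms gets a bond it lacked. O2-C6 rises to a double bond. C6-C1 drops to a single bond. C1-C9 rises to a double bond.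

The product is an open chain, an aldehyde with C6 as its carbonyl carbon and O2 as its carbonyl oxygen. C9 is now an alkene carbon bearing the methyl and fluorophenyl groups, and across the C1-C9 double bond the methyl group stands trans to C6.

No structure was relaxed in a solvent model: each such model acts on the gas-phase geometries as they are; barriers are told in electronic energy, at B3LYP-D3(BJ)/def2-SVP; a barrier is counted from the reactant at its lowest located minimum. For this step the calculation gives a barrier of 23.3 kcal/mol in a conductor-like polarizable continuum model of acetonitrile and of 23.6 kcal/mol in the SMD (solvation model based on density) continuum model of acetonitrile; the shift with the change of model is +0.3 kcal/mol. Among the steps counted for the class, 318 in all, eight of ten shifts lie from +0.1 kcal/mol to +0.5 kcal/mol, around a median of +0.3 kcal/mol; this step belongs to those counted and lies within that span. For a further step that belongs to this class, add 0.3 kcal/mol to the value in the conductor-like model of acetonitrile, and the result estimates that step's barrier in the SMD model of acetonitrile, plus or minus 0.2 kcal/mol, the farthest that the span runs from its median; the margin takes up the spread of the shift: how near a continuum model comes to a real solvent is another matter; the margin of this class is larger than half of its median shift (0.2 kcal/mol against 0.3 kcal/mol): in eight of ten counted steps the barrier shifts the same way, by +0.1 kcal/mol at one end and +0.5 kcal/mol at the other. Put to this step, the rule gives 23.3 kcal/mol plus 0.3 kcal/mol, or 23.6 kcal/mol: to the tenth the barrier computed in the SMD model of acetonitrile; without the 0.3 kcal/mol of the rule the gap is 0.3 kcal/mol.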